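In `CNC(=O)[C@H]1C[C@H:3]2[CH:8]=[CH:7][C@@H:9]1[C:4](=O)[O:5]2>>O=[C:4]=[O:5].CNC(=O)[C@H]1C[CH:3]=[CH:8][CH:7]=[CH:9]1` no bond has to be made between atoms that stood apart, and two have to be broken, C9-C4 and C3-O5. The step drawn here, read from left to right, is a retro-Diels-Alder loss of carbon dioxide from the bicyclic adduct of a 2-pyrone and an alkene. The reactant is a bicyclic lactone with C3 and C9 as its bridgeheads, each bearing one hydrogen. Three two-atom bridges join them: the alkene carbons C8 and C7, the lactone unit of carbonyl carbon C4 and ring oxygen O5, and a saturated pair of one methylene carbon and one methine carbon. C3 carries O5 and the methylene carbon; C9 carries C4 and the methine carbon. That methine carbon bears an amide group, whose nitrogen holds one methyl group and one hydrogen. C4 and O5 leave as carbon dioxide, and O5-C4 rises to a double bond. The remaining product is a cyclohexadiene: C8-C3 rises to a double bond, C9-C7 rises to a double bond, and C7-C8 drops to a single bond. Barriers from the reactant at its lowest located minimum, in electronic energy, in the gas phase, on geometries optimised at B3LYP-D3(BJ)/def2-SVP. +6.9 kcal/mol: by so much this step's barrier moves from B3LYP-D3(BJ)/def2-SVP, 30.4 kcal/mol, to ωB97M-V/def2-TZVP, 37.3 kcal/mol. The class's own record, 244 steps computed alike: a median move of +6.9 kcal/mol, eight of ten from +6.3 kcal/mol to +7.3 kcal/mol: this step lies inside that span. What to allow for on a next step of this class computed alike: 0.6 kcal/mol around the barrier at B3LYP-D3(BJ)/def2-SVP with the class's median added, as in eight of ten or more of these steps. This step's own barriers, 30.4 kcal/mol at B3LYP-D3(BJ)/def2-SVP and 37.3 kcal/mol at ωB97M-V/def2-TZVP, differ by 6.9 kcal/mol; the class's median added gives a sum of 37.3 kcal/mol, 0.0 kcal/mol away: within the allowance. This step is not among the 244 steps counted.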